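How high is the barrier of this step, and how far can I trust a correction to that barrier on a similar step?

Let us read the groups at the reacting atoms off the drawing: `N[C:6](=O)[C@@H:7](N)[CH2:1][OH:3]>>N[CH:7]=[CH2:1].N[C:6](=O)[OH:3]`. This step is classed by the bonds that change in it: a carbon-oxygen bond forms, a carbon-carbon bond breaks, a carbon-oxygen bond breaks and a carbon-carbon single bond becomes a double bond; the other members are steps that start from one molecule, taken from two public data sets and computed anew, that share this pattern. In the steps of one class the same bonds change and the same ones share an atom; the members have at most 10 non-hydrogen atoms.

The reactant is a chain of three carbons. C6 is the carbonyl carbon of a primary amide, and it bears a doubly bonded oxygen and an amino group. C7, its neighbour, is a stereocentre that bears an amino group and one hydrogen. C1, the methylene carbon on the other side of C7, bears the hydroxyl group whose oxygen is O3. As drawn, three bonds lie between O3 and C6: O3 to C1, C1 to C7, and C7 to C6.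

In this one step, C6-O3 forms, C7-C6 breaks, C1-O3 breaks and C7-C1 rises to a double bond. At the saddle point, C1, O3, C6 and C7 form a ring of four atoms. Two molecules result. In aminoethene, the new double bond joins C7, which bears the amino group and one hydrogen, to C1, now a methylene end. In carbamic acid, C6 now bears O3 as a hydroxyl group.

The two barriers are taken from the minimum at the reactant end of the path; one level serves throughout, B3LYP-D3(BJ)/def2-SVP in the gas phase, for geometries and harmonic frequencies too; in this class one molecule passes through the saddle point. The energy that vibrations keep at absolute zero, the zero-point energy, differs between starting point and saddle point: that difference is added to the electronic barrier. With zero-point energy the barrier of this step reads 71.2 kcal/mol, in electronic energy 75.2 kcal/mol: they differ by the correction, -4.0 kcal/mol. Among 325 steps of this class the correction runs from -4.3 kcal/mol to -2.0 kcal/mol in four cases of five, with -3.1 kcal/mol as its median; the step told here lies inside that range. With 3.1 kcal/mol taken off, the electronic barrier met the barrier with zero-point energy within 1.2 kcal/mol in at least four of five counted steps; the same serves for a further step of the class. Here: 75.2 kcal/mol less 3.1 kcal/mol leaves 72.1 kcal/mol, against 71.2 kcal/mol computed: 0.9 kcal/mol apart, inside the margin.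

How often such an estimate holds was counted on some computed cases of the class; for further cases it may hold less often.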